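In `[H]/[N:7]=[C:2](\C)O.C[CH:4]=O>>C[C:4](=O)[NH:7][CH:2](C)O` the bonds to be made are C2-H4 and N7-C4, and the bond to be broken is C4-H4. A carbon-hydrogen bond forms, a carbon-nitrogen bond forms, a carbon-hydrogen bond breaks and a carbon-nitrogen double bond becomes a single bond: this pattern the step shares with the other members of its class, steps that start from two molecules, all from a public data set, all recomputed at one level. Membership goes by the changing bonds and by which of them share an atom, not by what else the molecules bear; the largest member has 9 non-hydrogen atoms. The molecule `[H]/[N:7]=[C:2](\C)O` is acetimidic acid. Its C2 carries a methyl group and a hydroxyl group and is doubly bonded to N7, and N7 carries one hydrogen. The molecule `C[CH:4]=O` is acetaldehyde. Its C4 carries a methyl group, a doubly bonded oxygen and the hydrogen H4. Between these two molecules H4 changes partners: C4-H4 breaks and C2-H4 forms, which puts that hydrogen on the carbon of the other molecule. The new bond N7-C4 joins the nitrogen to the aldehyde carbon, and C2-N7 drops to a single bond. Each of the two new bonds joins an atom of one molecule to an atom of the other. At the saddle point C2, N7, C4 and H4 form a ring of four atoms. The product, `C[C:4](=O)[NH:7][CH:2](C)O`, is one molecule in which N7 links the two carbons and bears one hydrogen. C4 now bears its methyl group, its doubly bonded oxygen and N7, an amide carbon. C2 now bears its methyl group, its hydroxyl group, the former H4 and N7, all by single bonds. The two barriers told here count from the separated molecules; in this class two molecules meet at the saddle point; all at B3LYP-D3(BJ)/def2-SVP, geometries and harmonic frequencies too, as ideal gases at 298.15 K and 1 atm each. To the electronic barrier are added the changes in zero-point energy and thermal enthalpy and the entropy term, which is minus the temperature times the change in entropy. This step's barrier: 49.0 kcal/mol in electronic energy, 62.1 kcal/mol in free energy; the correction is +13.1 kcal/mol. Two molecules become one unit at the saddle point, so free motion turns into vibration: the entropy term alone comes to +13.8 kcal/mol. +11.3 kcal/mol is the median correction over 31 of the class's steps, and +10.3 kcal/mol to +13.1 kcal/mol holds four in five of them; the step told here lies at the upper end of that range. For a further step of the class: its electronic barrier plus 11.3 kcal/mol, margin 1.8 kcal/mol: enough in at least four of five counted steps. Here: 60.3 kcal/mol by the sum, 62.1 kcal/mol by the calculation: 1.8 kcal/mol apart, inside the margin.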